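Student: How high is the barrier when this imidic acid hands a hydrogen and its hydroxyl group to ethylene, and what do the four changing bonds look like at the saddle point?

Let me set the problem properly. The reaction is `[CH2:5]=[CH2:3].NC(=O)/[C:6](=[N:8]/[H])[OH:7]>>NC(=O)[C:6]#[N:8].[CH3:5][CH2:3][OH:7]`. Wanted are the barrier and the lengths of C5-H8, C3-O7, H8-N8 and O7-C6 at the transition state. The saddle point and the energies are the RGD1 data set's: electronic energies at B3LYP-D3/TZVP in the gas phase, each side as the set optimised it, each molecule on its own. The set assigned the saddle point to this reaction with a trained classifier and reports no path followed from it at a DFT level. Bond orders (Wiberg, IAO basis) and IAO charges are ours, at B3LYP-D3(BJ)/def2-SVP on the set's geometries.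

Begin with the drawn structures. In the reactants, H8 sits on N8, and the hydroxyl oxygen O7 sits on C6, which also bears the amide group. In the products, the former H8 is bonded to C5 and O7 to C3, giving ethanol, while C6 and N8 remain as a cyano group. C5-H8 forms and C3-O7 forms; H8-N8 breaks and O7-C6 breaks. The reacting atoms C5, C3, O7, C6, N8 and H8 close a ring of six atoms at the transition state.

What would one expect with no computer at hand? The forecaster reasoned that a carbon-oxygen bond at an unsaturated carbon should be hard to break. It thought that hydroxyl should be a poor migrating group. The forecaster argued that ethylene should be a reluctant taker of both the imine hydrogen and the oxygen. For the geometry, the forecaster pictured H8 roughly between N8 and C5 or slightly beyond, with both of its bonds expected to be clearly stretched beyond normal lengths.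

Now the height of the climb. The calculation gives a 64.4 kcal/mol barrier above the separate reactants. The blind forecast of 55.0 kcal/mol for the barrier lies 9.4 kcal/mol under the calculated value. Between the two sides stands a reaction energy of 7.3 kcal/mol. For the way back the data set has a reverse barrier above the separate products that comes to 57.2 kcal/mol.

Next, the position of the hydrogen. The optimised saddle point has C5-H8 measuring 1.24 Å at the transition state and H8-N8 measuring 1.52 Å. On the carbon side: the forecast of 1.37 Å for C5-H8 is 0.13 Å longer than the calculated value and counts as a hit. As for the bond to nitrogen, the forecast of 1.33 Å for H8-N8 is 0.19 Å shorter than the calculated value.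

Then the oxygen. Its two bonds appear as C3-O7 measuring 1.91 Å and O7-C6 measuring 1.51 Å. In terms of bond order, H8-N8 is further along than O7-C6 at the transition state.

The answer: a barrier of 64.4 kcal/mol above the separate reactants at B3LYP-D3/TZVP; C5-H8 at 1.24 Å and C3-O7 at 1.91 Å and H8-N8 at 1.52 Å and O7-C6 at 1.51 Å at the transition state.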